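`[H]/N=[C:2](/[C:8](=O)O)[C:4](N)=[CH2:9]`

Which carbon leaves C2 in this molecule, C8 or C4, and where does it land?

I draw the structure twice, labelled once for each path: `[H]/N=[C:2](/[C:8](=O)O)[C:4](N)=[CH2:9]` and `[H]/N=[C:2](/[C:8](O)=[O:1])[C:4](=C)N`. C2 has a double bond to a nitrogen, and that nitrogen carries one hydrogen. C2 also holds two carbon neighbours. C8 is the carbon of the carboxylic acid group, and O1 is its carbonyl oxygen. C4 carries an amino group and a double bond to the terminal methylene carbon, C9. Two moves are open. Each takes one neighbour of C2 and carries it to an atom of the other neighbour.

On path 1, C8 moves from C2 to C9. The step is `[H]/N=[C:2](/[C:8](=O)O)[C:4](N)=[CH2:9]>>N=[C:2]=[C:4](N)[CH2:9][C:8](=O)O`. C9-C8 forms. C8-C2 breaks. C4-C2 rises to a double bond, and C9-C4 drops to a single bond. The product is `N=[C:2]=[C:4](N)[CH2:9][C:8](=O)O`. The acid group now stands on C9, and C2 has a double bond to the nitrogen and another to C4.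

On path 2, C4 moves from C2 to O1. The step is `[H]/N=[C:2](/[C:8](O)=[O:1])[C:4](=C)N>>C=[C:4](N)[O:1][C:8](O)=[C:2]=N`. C4-O1 forms. C2-C4 breaks. C8-C2 rises to a double bond, and C8-O1 drops to a single bond. The product is `C=[C:4](N)[O:1][C:8](O)=[C:2]=N`. The unit around C4 now hangs on O1, and C2 has a double bond to the nitrogen and another to C8.

At each transition state the reacting atoms form a ring of four atoms. On path 1 the ring runs through C2, C4, C9 and C8. On path 2 it runs through C2, C8, O1 and C4. Path 1 trades one carbon-carbon bond for another. Path 2 trades a carbon-carbon bond for a carbon-oxygen bond.

Three things are open. How far have the changing bonds come at each saddle point? How high is each barrier from the shared start? What sets the two saddle points apart?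

I need a measure of how far each bond has come. Bond orders are Wiberg bond orders in the IAO basis, at B3LYP-D3(BJ)/def2-SVP.

I take the move of C8 now. In the optimised structure, C9-C8 at the transition state of path 1, 1.74 Å, and C8-C2, 1.74 Å, are about the same. How far has each bond changed in order? C9-C8 has made 69% of its change in bond order at the transition state of path 1, and C8-C2 has made 33% of its change in bond order.

Now the other move, with C4 passing from C2 to O1. Its saddle point has lengths of 1.92 Å for C4-O1 and 2.27 Å for C2-C4 at the transition state of path 2. I ask the same question of these two bonds. C4-O1 has made 37% of its change in bond order, and C2-C4 has made 73% of its change in bond order.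

Now the energies. Both paths start from the same minimum. Barriers are counted from the minimum at the reactant end of the path; unless something else is named they are given in electronic energy, in the gas phase, at ωB97M-V/def2-TZVP//B3LYP-D3(BJ)/def2-SVP. In the calculation, going from path 1 to path 2 raises the barrier in electronic energy above the minimum at the reactant end of the path at ωB97M-V/def2-TZVP//B3LYP-D3(BJ)/def2-SVP in the gas phase by 22.6 kcal/mol, from 74.2 kcal/mol to 96.8 kcal/mol. I can now answer the opening question. Of the two moves, path 1 is favoured over path 2, of the paths computed.

What separates the two saddle points? I begin with the balance between the bond being made and the bond being broken. At the transition state of path 1, C9-C8 is further along than C8-C2. I put the same question to the other saddle point. At the transition state of path 2, C2-C4 is further along than C4-O1.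

Where do the saddle points stand along their paths? The transition state is central in both paths.

I turn to the far ends of the two paths, the products I drew. The reaction energy in electronic energy between the minima at the two ends of the path at ωB97M-V/def2-TZVP//B3LYP-D3(BJ)/def2-SVP in the gas phase on path 2, 52.4 kcal/mol, is higher than that on path 1, 11.3 kcal/mol.

One question remains: what do the barriers come to at the level of the geometries? Path 1 has a 76.8 kcal/mol barrier in electronic energy above the minimum at the reactant end of the path at B3LYP-D3(BJ)/def2-SVP in the gas phase on path 1. Path 2 has a 93.2 kcal/mol barrier in electronic energy above the minimum at the reactant end of the path at B3LYP-D3(BJ)/def2-SVP in the gas phase on path 2.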